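`Fc1c(F)c(F)c([C:5]#[C:7][CH2:4][O:8][S:1]c2ccccc2)c(F)c1F`

How high is the barrier of this shift, and what happens to it when the phenyl ring on C5 is exchanged for a pentafluorophenyl ring?

Start with the drawing: `Fc1c(F)c(F)c([C:5]#[C:7][CH2:4][O:8][S:1]c2ccccc2)c(F)c1F>>Fc1c(F)c(F)c([C:5](=[C:7]=[CH2:4])[S@@:1](c2ccccc2)=[O:8])c(F)c1F`. In the pentafluorophenyl member the ring sits directly on C5, the alkyne carbon that receives the new bond to sulfur. At the other end of the chain the methylene carbon C4 holds O8, and O8 holds S1. The phenyl member, `[C:7](#[C:5]c1ccccc1)[CH2:4][O:8][S:1]c1ccccc1`, carries a plain phenyl ring on C5, and nothing else in it differs. The group that varies thus stands on an atom that gains a bond. C5-S1 forms and C4-O8 breaks, and the reacting atoms make a ring of five atoms at the transition state. In the same step C7-C4 rises to a double bond, O8-S1 rises to a double bond, and the triple bond C5-C7 is left as a double bond.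

The forecaster reasoned that sulfur would act as a soft nucleophile toward C5 and that C5 would take on partial negative character at the saddle point. The forecaster judged a pentafluorophenyl ring to be strongly electron-withdrawing. It expected that ring to make C5 more electrophilic toward sulfur (a mistaken premise, since an acceptor ring makes the far alkyne carbon, C7, the electrophilic one) and to stabilise the charge gathering on C5. A plain phenyl ring was thought to offer no such pull. The forecaster concluded that the pentafluorophenyl member would have the lower barrier, and it guessed how large the gap would be.

Here the level is ωB97M-V/def2-TZVP//B3LYP-D3(BJ)/def2-SVP in the gas phase, energies are told in electronic energy and a barrier is measured from the minimum at the reactant end of the path, save where something else is named. On the order of the two members, the blind forecast that the pentafluorophenyl member would have the lower barrier does not hold: the barrier in electronic energy above the minimum at the reactant end of the path at ωB97M-V/def2-TZVP//B3LYP-D3(BJ)/def2-SVP in the gas phase for the pentafluorophenyl member, 26.2 kcal/mol, is higher than that for the phenyl member, 24.4 kcal/mol. The blind forecast of 2.5 kcal/mol for the gap by which the pentafluorophenyl member would lie below the other, both barriers taken in electronic energy above the minimum at the reactant end of the path at ωB97M-V/def2-TZVP//B3LYP-D3(BJ)/def2-SVP in the gas phase, came out 4.3 kcal/mol too large. Going from one member to the other, the barrier in electronic energy above the minimum at the reactant end of the path at ωB97M-V/def2-TZVP//B3LYP-D3(BJ)/def2-SVP in the gas phase of the phenyl member lies 1.8 kcal/mol below that of the pentafluorophenyl member.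

Now let us look at each transition state, one bond at a time. By bond order is meant the Wiberg bond order in the IAO basis, at B3LYP-D3(BJ)/def2-SVP. The ring that was changed sits on C5. The next bond to ask about is C5-S1, and the breaking bond comes with it in the geometry. The calculation finds 2.42 Å for C5-S1 and 2.03 Å for C4-O8 at the transition state of the pentafluorophenyl member, beside 2.44 Å for C5-S1 and 2.15 Å for C4-O8 at the transition state of the phenyl member. The two members are about the same in the C5-S1 distance and the share of its change in bond order that C5-S1 has made, all at the transition state.

Then take C4-O8, the bond at the other end of the chain. The share of its change in bond order that C4-O8 has made at the transition state of the phenyl member, 68%, is larger than that at the transition state of the pentafluorophenyl member, 61%. Within the phenyl member, C4-O8 is further along than C5-S1 at the transition state of the phenyl member. Along the path as a whole, the transition state is central in both members.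

The step ends at `C=C=C(c1c(F)c(F)c(F)c(F)c1F)[S@](=O)c1ccccc1` for one member and at `C=C=C(c1ccccc1)[S@@](=O)c1ccccc1` for the other. The reaction energy in electronic energy between the minima at the two ends of the path at ωB97M-V/def2-TZVP//B3LYP-D3(BJ)/def2-SVP in the gas phase for the pentafluorophenyl member, 2.4 kcal/mol, is higher than that for the phenyl member, 1.3 kcal/mol.

Does the C4-O8 distance at the transition state go along with the barrier here?

In this pair the lower barrier in electronic energy above the minimum at the reactant end of the path at ωB97M-V/def2-TZVP//B3LYP-D3(BJ)/def2-SVP in the gas phase goes with the longer C4-O8 distance at the transition state. By experiment this kind of rearrangement runs downhill, even where a calculation makes it uphill: in solution, propargylic sulfenates as a rule turn wholly into the allenyl sulfoxides.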